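Groups at the reacting atoms, as drawn: `C[C:8]#[CH:9].CC(C)(C)[S:3][OH:5]>>CC(C)(C)[S@:3]([C:8](C)=[CH2:9])=[O:5]`. The alkyne `C[C:8]#[CH:9]` has a methyl group on C8 and a terminal hydrogen on C9. The sulfenic acid `CC(C)(C)[S:3][OH:5]` has a tert-butyl group on S3, and O5 links S3 to H5. The step drawn here, read from left to right, is a syn addition of a sulfenic acid to an alkyne over five centres, giving the vinyl sulfoxide. Reading the changes off the labels: S3 attaches to the methyl-bearing alkyne carbon, and C8-S3 forms. H5 moves from oxygen to the terminal alkyne carbon: O5-H5 breaks and C9-H5 forms. The triple bond C9-C8 drops to a double bond. New in the product `[CH2:9]=[C:8](C)[S@:3](=[O:5])C(C)(C)C`: C8 bears S3 and the methyl group, C9 is a methylene end holding the former H5, and O5 is the doubly bonded oxygen on S3. Electronic energies in the gas phase, barriers from the separated molecules; both levels on geometries from B3LYP-D3(BJ)/def2-SVP. +6.4 kcal/mol: by so much this step's barrier moves from B3LYP-D3(BJ)/def2-SVP, 8.3 kcal/mol, to ωB97M-V/def2-TZVP, 14.7 kcal/mol. Computed alike, 338 steps of its class show a median move of +6.1 kcal/mol; the middle eight tenths reach from +5.4 kcal/mol to +6.8 kcal/mol: this step lies inside that span. The ωB97M-V/def2-TZVP barrier of a next step computed alike is estimated from its B3LYP-D3(BJ)/def2-SVP barrier by adding the class's median, and 0.7 kcal/mol is the allowance: eight of ten or more of the counted steps lay inside. Taken as it is, this step's barrier at B3LYP-D3(BJ)/def2-SVP misses the one at ωB97M-V/def2-TZVP by 6.4 kcal/mol; after the median is added the sum, 14.4 kcal/mol, stands 0.3 kcal/mol away, within the allowance. This step belongs to the 338 steps counted.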